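Let us begin at the reactant end of the path, before any bond has started to change. You have the whole reaction in front of you as drawn: `CCC(=O)[C:10]1=[C:8](c2ccccc2)[O:6][C:7](=[O:3])[C:5]1=[O:4]>>CCC(=O)[C:10]([C:8](c1ccccc1)=[O:6])=[C:5]=[O:4].[C-:7]#[O+:3]`. As drawn, from left to right, this step is a loss of carbon monoxide from a furan-2,3-dione to an alpha-oxoketene.

What do you see in the reactant, `CCC(=O)[C:10]1=[C:8](c2ccccc2)[O:6][C:7](=[O:3])[C:5]1=[O:4]`? You see a five-membered ring of four carbons and one oxygen. Count it round with me: C10, C8, O6, C7, C5, and back to C10. C10 and C8 share the ring's one carbon-carbon double bond. C7 is a carbonyl carbon, doubly bonded to O3, and it stands between the ring oxygen O6 and a second carbonyl carbon, C5, which carries O4.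

What sits on the reacting atoms? C8 carries a phenyl ring and is also bonded to O6. C10 carries a propanoyl group, whose own carbonyl carbon is joined directly to C10. C7 and C5 carry no substituent beyond their oxygens. The phenyl ring and the propanoyl group are drawn unchanged on the product side.

Which bonds have to go? There are two: O6-C7 and C7-C5, the ring bonds on either side of C7. No new bond forms between atoms that were apart. With both of them gone, C7 leaves the ring with O3 attached, and C7-O3 ends as the triple bond of carbon monoxide, `[C-]#[O+]`.

What becomes of the atoms left behind? The ring is open, and the remaining chain runs O6, C8, C10, C5, O4. O6-C8 rises to a double bond, and O6 is now the carbonyl oxygen of a benzoyl group on C10. C10-C8 drops to a single bond. C5-C10 rises to a double bond, and that gives the ketene unit of the alpha-oxoketene, `CCC(=O)[C:10](=[C:5]=[O:4])[C:8](=[O:6])c1ccccc1`. In this product C10 holds the propanoyl group, the benzoyl group and the ketene carbon C5. One molecule goes in, and two come out.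

At B3LYP-D3(BJ)/def2-SVP in the gas phase: electronic energies, counted from the minimum at the reactant end of the path; a bond's progress is the share made of its change in Wiberg bond order between the path's two ends. The barrier comes to 32.8 kcal/mol, the reaction energy to +21.6 kcal/mol. The saddle point has O6-C7 at 2.09 Å (bond order 0.22) and C7-C5 at 2.09 Å (bond order 0.35). 69%: so far, on the mean, the two breaking bonds have come at the saddle point; over 158 steps of the class, computed alike, the median is 69%, and the middle eight tenths run from 65% to 74%: this step lies inside that span. Up to a reaction energy of +18.8 kcal/mol, their median, these steps make up the less uphill half, with saddle points at a median of 67%; the other half at 72%: in this class the bonds have come less far at the saddle points of the less uphill steps; this step is of the more uphill half. Its class beside two others computed alike, in the order of their median reaction energies; each gives that median and the median of how far the bonds have come at the saddle points: a Diels-Alder reaction with an alkyne as the dienophile, 78 steps: -54.9 kcal/mol, 29%; a transfer of two hydrogens from an amine borane to an imine, 36 steps: -19.1 kcal/mol, 38%; this step's class, 158 steps: +18.8 kcal/mol, 69%. Over the steps of this step's class the bond in O6-C7's place is the further along at the saddle point in 78 of every 100, the one in C7-C5's place in 0; in 22 the two are level or no call can be made; in this step O6-C7 is the further along. In this step's class the bonds have come within 5 points of the class's median in eight of ten or more of the steps: so much to allow for on a next step of the class; less far the less uphill that next step is. On the same geometries the more reliable ωB97M-V/def2-TZVP puts this step's reaction energy about 11 kcal/mol lower than B3LYP-D3(BJ)/def2-SVP does, which would make it about +11 kcal/mol. At ωB97M-V/def2-TZVP the median reaction energy for this step's class would be about +12 kcal/mol in place of +18.8 kcal/mol.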